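How does this fluorinated ether rearrange, which bonds change, and how high is the barrier of that step?

Let us begin with the groups on the drawing, `C/[CH:2]=[CH:3]/[CH2:6][O:8]/[CH:7]=[CH:1]/F>>C[C@H:2]([CH:3]=[CH2:6])[C@@H:1](F)[CH:7]=[O:8]`, and read the left side atom by atom. C2 carries a methyl group and one hydrogen. Its neighbour C3 carries one hydrogen and is joined to the methylene carbon C6. C6 is bound to the ether oxygen O8. Beyond O8 stands C7, which has one hydrogen, and next to C7 comes C1, which bears the fluorine and one hydrogen. The reacting atoms thus make a chain that runs C2, C3, C6, O8, C7, C1, with a carbon-carbon double bond at each end and the methylene carbon and the oxygen in the middle. Both double bonds are drawn trans: the methyl group stands opposite C6 on one, and the fluorine stands opposite O8 on the other.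

Now read the right side. The methyl group still sits on C2 and the fluorine still sits on C1, but these two carbons are now bonded to each other. C1-C2 forms and joins the two ends of the chain. O8-C6 breaks, so the ether is gone. C7-O8 rises to a double bond, which makes C7 an aldehyde carbon attached to C1, and C1-C7 drops to a single bond. At the other end of the chain, C6-C3 rises to a double bond, which leaves a vinyl group on C2, and C3-C2 drops to a single bond. The product as drawn has two stereocentres, C1 and C2, neighbours along the new bond.

All of these changes belong to the same step. At the saddle point the reacting atoms form a ring of six atoms, with the shape of a boat. The next question is how high that saddle point stands.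

No structure was relaxed in a solvent: each number there rests on single points at the gas-phase geometries and is set against the gas phase; energies are electronic, at B3LYP-D3(BJ)/def2-SVP, the barrier counted from the minimum at the reactant end of the path; 0.5 kcal/mol or less counts as about the same. The calculation finds a barrier of 26.1 kcal/mol in the gas phase. The conductor-like model lowers the barrier by 1.4 kcal/mol in acetonitrile and lowers it by 0.7 kcal/mol in toluene. SMD lowers the barrier by 1.1 kcal/mol in acetonitrile and lowers it by 0.6 kcal/mol in toluene. For each solvent the two continuum models, the conductor-like one and SMD, give barriers within 0.5 kcal/mol of each other. The charges are IAO charges. The labelled atoms are C1, C2, C3, C6, C7 and O8 as drawn: C1-C2 forms, O8-C6 breaks, C7-O8 and C6-C3 each rise to a double bond, and C1-C7 and C3-C2 each drop to a single bond. At the transition state the labelled atoms bear 0.30 e more charge, signs aside, than at the reactant end of the path. In every 100 of the 2,962 steps computed alike whose labelled atoms bear over 0.10 e more charge, signs aside, at the transition state, acetonitrile in the conductor-like model lowers the barrier in 71, raises it in 9 and leaves it about the same in 20: this step belongs to the 71 with the lower barrier; in SMD acetonitrile lowers this step's barrier.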